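`CC(=O)O/[CH:7]=[CH:1]\[CH2:9][O:2][C:3]#[N:8]`

The ring of six atoms in which the bonds change at the transition state runs through C7, C1, C9, O2, C3 and N8 of the step `CC(=O)O/[CH:7]=[CH:1]\[CH2:9][O:2][C:3]#[N:8]>>CC(=O)O[C@H:7]([CH:1]=[CH2:9])[N:8]=[C:3]=[O:2]`. In the reactant, C7 carries the ester oxygen and is double-bonded to C1, C1 is joined to the methylene carbon C9, and C9 holds O2 of the cyanate group. Reading across the arrow, N8-C7 forms and O2-C9 breaks. C3-O2 rises to a double bond, C9-C1 rises to a double bond, C3-N8 drops to a double bond, and C1-C7 drops to a single bond. C3 stays bonded to O2 and N8 on both sides, and the drawn product has a stereocentre at C7. As drawn, from left to right, this step is a [3,3]-sigmatropic rearrangement of an allylic cyanate or thiocyanate to an isocyanate or isothiocyanate.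

How high is the saddle point that separates the two ends, and what does that figure mean once the kind of energy, the level of theory and the medium are allowed to vary? Does each of these choices move the number, and in which direction? The level here is ωB97M-V/def2-TZVP//B3LYP-D3(BJ)/def2-SVP in the gas phase and the kind of energy electronic energy, save where another is named; a barrier is measured from the reactant at its lowest located minimum. For this saddle point the calculation finds a barrier of 17.6 kcal/mol in electronic energy above the reactant at its lowest located minimum at ωB97M-V/def2-TZVP//B3LYP-D3(BJ)/def2-SVP in the gas phase.

The kinds of energy can now be taken in turn. The next entry is a barrier of 16.1 kcal/mol in electronic energy with zero-point energy above the reactant at its lowest located minimum at ωB97M-V/def2-TZVP//B3LYP-D3(BJ)/def2-SVP in the gas phase. Then comes a barrier of 15.9 kcal/mol in enthalpy above the reactant at its lowest located minimum at ωB97M-V/def2-TZVP//B3LYP-D3(BJ)/def2-SVP in the gas phase.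

The free energy of activation is the difference in Gibbs free energy between the transition state and the reactant, the quantity that enters the rate constant of the step. The structures yield a barrier of 16.6 kcal/mol in free energy (harmonic, 1 atm) above the reactant at its lowest located minimum at ωB97M-V/def2-TZVP//B3LYP-D3(BJ)/def2-SVP in the gas phase. A separate treatment of the low modes gives a barrier of 16.4 kcal/mol in free energy (low modes after Grimme, 1 atm) above the reactant at its lowest located minimum at ωB97M-V/def2-TZVP//B3LYP-D3(BJ)/def2-SVP in the gas phase. A change of standard state brings a barrier of 16.6 kcal/mol in free energy (harmonic, 1 M) above the reactant at its lowest located minimum at ωB97M-V/def2-TZVP//B3LYP-D3(BJ)/def2-SVP in the gas phase and a barrier of 16.4 kcal/mol in free energy (low modes after Grimme, 1 M) above the reactant at its lowest located minimum at ωB97M-V/def2-TZVP//B3LYP-D3(BJ)/def2-SVP in the gas phase.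

The same structures can be taken to other levels of theory. One set of structures, the saddle point and the minima on both sides as optimised at B3LYP-D3(BJ)/def2-SVP, gives a barrier in electronic energy above the reactant at its lowest located minimum in the gas phase of 14.3 kcal/mol at B3LYP-D3(BJ)/def2-SVP, 20.3 kcal/mol at M06-2X/6-311+G(d,p), 17.4 kcal/mol at ωB97X-D/6-311+G(d,p) and 17.6 kcal/mol at ωB97M-V/def2-TZVP. With B3LYP-D3(BJ)/def2-SVP as the reference, M06-2X/6-311+G(d,p)//B3LYP-D3(BJ)/def2-SVP gives a barrier, counted from the reactant at its lowest located minimum, that is 6.0 kcal/mol higher, in electronic energy in the gas phase. With B3LYP-D3(BJ)/def2-SVP as the reference, ωB97X-D/6-311+G(d,p)//B3LYP-D3(BJ)/def2-SVP gives a barrier, counted from the reactant at its lowest located minimum, that is 3.1 kcal/mol higher, in electronic energy in the gas phase.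

How far does a continuum medium move the barrier? At B3LYP-D3(BJ)/def2-SVP, in electronic energy, a conductor-like polarizable continuum model of toluene in place of the gas phase lowers the barrier, counted from the reactant at its lowest located minimum, by 1.5 kcal/mol, and at B3LYP-D3(BJ)/def2-SVP, in electronic energy, the SMD (solvation model based on density) continuum model of toluene in place of the gas phase lowers the barrier, counted from the reactant at its lowest located minimum, by 2.0 kcal/mol. At B3LYP-D3(BJ)/def2-SVP, in electronic energy, a conductor-like polarizable continuum model of acetonitrile in place of the gas phase lowers the barrier, counted from the reactant at its lowest located minimum, by 2.9 kcal/mol, and at B3LYP-D3(BJ)/def2-SVP, in electronic energy, the SMD (solvation model based on density) continuum model of acetonitrile in place of the gas phase lowers the barrier, counted from the reactant at its lowest located minimum, by 3.5 kcal/mol.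

The path leads on to the product. The step has a -27.5 kcal/mol reaction energy in electronic energy between the minima at the two ends of the path at B3LYP-D3(BJ)/def2-SVP in the gas phase. It also has a -25.7 kcal/mol reaction energy in electronic energy between the minima at the two ends of the path at ωB97M-V/def2-TZVP//B3LYP-D3(BJ)/def2-SVP in the gas phase.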